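What would you think on seeing this reactant for the first time? The forecaster thought of a fragmentation in which several bonds change in one step. Here is the reaction, so that you have the labels before you: `C[N:5]([C:7](=O)[O:3]N)[CH2:9]C>>C[CH2:9][O:3]N.C[N:5]=[C:7]=O`.

Read the drawn structures yourself. In the reactant `C[CH2:9][N:5](C)[C:7](=O)[O:3]N`, the ethyl carbon C9 is bonded to N5, N5 is bonded to the carbonyl carbon C7, and C7 is bonded to O3, which bears an amino group. In the products, `C[CH2:9][O:3]N` and `C[N:5]=[C:7]=O`, C9 is bonded to O3. So C9-O3 forms, C9-N5 breaks and C7-O3 breaks. The four reacting atoms N5, C9, O3 and C7 make a ring of four atoms at the transition state.

How did the forecast go on from there? The forecaster reasoned that O3 would have to reach C9 from a direction that a substitution at a saturated carbon dislikes. It reasoned that the lone pair on N5 would have to reorganise at the same time. On the other side, the forecaster argued that the amino group next to O3 should make this oxygen a willing attacker, and that a primary carbon should be handed over with ease. The forecaster concluded that the barrier would be that of a demanding rearrangement, with these helps counted in. For the geometry, it expected both partial bonds at C9 to be stretched and close to each other in length. The forecaster judged that making and breaking at C9 would be alike in degree, so it expected a central transition state.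

Now to the saddle point itself. What do the distances look like there? The calculation gives lengths of 2.05 Å for C9-O3 and 2.28 Å for C9-N5 and 1.54 Å for C7-O3 at the transition state. A word on the quantities that come next: the bond orders are of Wiberg's kind, in the IAO basis and the charges are IAO charges, at B3LYP-D3(BJ)/def2-SVP on the data set's geometries. At the ethyl carbon the calculation finds C9-O3 with a bond order of 0.36 at the transition state and C9-N5 with a bond order of 0.34. On how far each has come: C9-O3 stands at 37% of its change in bond order, and C9-N5 stands at 66% of its change in bond order. So breaking at C9 has gone further than making, whereas the forecaster had expected the two to be alike in degree. The third bond of the ring is the one from the carbonyl carbon to oxygen: C7-O3 stands at 33% of its change in bond order. And over the ring: on average the three forming and breaking bonds stand at 45% of their change in bond order.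

How high is the saddle point? You need a convention for that: unless something else is named, an energy here is an electronic energy at B3LYP-D3/TZVP in the gas phase, and a barrier is counted from the reactant as the data set optimised it on its own. Bond orders and charges are ours, at B3LYP-D3(BJ)/def2-SVP on the geometries of the RGD1 data set; the energies are that set's own, at B3LYP-D3/TZVP; the set assigned the saddle point to this reaction with a trained classifier, and it reports no path followed from it at a DFT level. The calculation gives a barrier in electronic energy at B3LYP-D3/TZVP in the gas phase (above the reactant as the data set optimised it on its own) that comes to 84.7 kcal/mol. For the two sides set against each other, it gives a 24.2 kcal/mol reaction energy in electronic energy at B3LYP-D3/TZVP in the gas phase (between the molecules of the two sides, each as the data set optimised it on its own). For the way back, it gives a reverse barrier in electronic energy at B3LYP-D3/TZVP in the gas phase (above the separate products, each as the data set optimised it on its own) that comes to 60.5 kcal/mol.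

Now take the items one by one. On the forming bond: the blind forecast of 2.05 Å for C9-O3 at the transition state came out exactly right, which counts as a hit. On the breaking bond at the same carbon: the forecast of 2.10 Å for C9-N5 came out 0.18 Å too short. On the place of the saddle point between the two sides: the blind forecast that the transition state would be central holds: the transition state is central. On the height: the blind forecast of 49.0 kcal/mol for the barrier in electronic energy at B3LYP-D3/TZVP in the gas phase (above the reactant as the data set optimised it on its own) came out 35.7 kcal/mol too low.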